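`C[C:2](C)=[O+:6][O-:5].C1COC(C[OH:8])O1>>C[C:2](C)([O:6][OH:5])[O:8]CC1OCCO1`

`C[C:2](C)=[O+:6][O-:5].FC(F)C[OH:8]>>C[C:2](C)([O:6][OH:5])[O:8]CC(F)F`

The pair shown is made of two reactions of a single class: from left to right as drawn, an addition of the O-H bond of a single water or alcohol molecule across a carbonyl oxide, computed in the gas phase each time.

In both the 1,3-dioxolan-2-yl member and the difluoromethyl member, the left-hand side holds the same carbonyl oxide: C2 carries two methyl groups and a double bond to O6, O6 bears a formal positive charge, and the terminal O5 bears a formal negative charge. Beside it stands an alcohol whose hydroxyl group, O8-H8, sits on a methylene carbon. The right-hand side of each reaction is one uncharged molecule, in which C2 carries O8 and an O6-O5-H8 hydroperoxy chain. For both members, the right-hand side has two bonds that the left-hand side lacks, C2-O8 and O5-H8; O8-H8 is gone, and C2-O6 drops to a single bond. The changed group is the substituent on the methylene carbon. In the 1,3-dioxolan-2-yl member it is a five-membered ring with two oxygen atoms, attached through the ring carbon between them; in the difluoromethyl member it is a carbon bearing two fluorine atoms and one hydrogen. On both sides this group sits further off from the atoms whose bonds change, with the methylene carbon between it and O8.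

What is compared throughout is the electronic reaction energy at B3LYP-D3(BJ)/def2-SVP; the same structures, those optimised in the gas phase, are used in both media; a difference of 1.0 kcal/mol or less is too close to call; above that, the lower reaction energy is the more negative or less positive one; right-hand side less left-hand side, taken between the separate, relaxed molecules of the two sides: that is either member's reaction energy.

The 1,3-dioxolan-2-yl member has a reaction energy of -47.7 kcal/mol in the gas phase, the difluoromethyl member one of -41.1 kcal/mol; the two differ by 6.6 kcal/mol, with the 1,3-dioxolan-2-yl member the lower.

In a conductor-like polarizable continuum model of acetonitrile the 1,3-dioxolan-2-yl member shows a reaction energy of -40.5 kcal/mol, the difluoromethyl member one of -34.3 kcal/mol; the two differ by 6.2 kcal/mol, with the 1,3-dioxolan-2-yl member the lower.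

Subtracting the 1,3-dioxolan-2-yl member's reaction energy from the difluoromethyl member's gives the energy of a formal exchange: the difluoromethyl member's reaction forwards, the 1,3-dioxolan-2-yl member's backwards.

Putting the conductor-like model of acetonitrile in place of the gas phase shifts the 1,3-dioxolan-2-yl member's reaction energy by +7.2 kcal/mol and the difluoromethyl member's by +6.8 kcal/mol; the difference was +6.6 kcal/mol and becomes +6.2 kcal/mol: a change of 0.4 kcal/mol.

From 95 reactions of this class 132 pairs were formed and counted: one reaction energy shifts by 6.8 kcal/mol and a pair's difference by 0.6 kcal/mol (median sizes); in eight pairs out of ten the difference changes by 1.6 kcal/mol at most; a lower member can be named in the gas phase in 87 pairs: in the conductor-like model of acetonitrile the same member is lower in 79, the other in none, and the call is too close in 8; that count includes this pair.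

If the pair is a new one of this class, the difference in the conductor-like model of acetonitrile can be put equal to the one in the gas phase, a rule that is off by 1.6 kcal/mol or less eight times out of ten; the ranking is kept in 79 of 87 ranked pairs; one reaction energy alone shifts by 6.8 kcal/mol in the median, at least double the 0.6 kcal/mol of a difference; whether the continuum model is right in itself, these counts do not say.

In this pair the difference changes by 0.4 kcal/mol, within the rule's 1.6 kcal/mol; in the gas phase as in the conductor-like model of acetonitrile, the lower reaction energy belongs to the 1,3-dioxolan-2-yl member.

How often such an estimate holds was counted on some computed cases of the class; for further cases it may hold less often.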